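`CC(=O)/[CH:9]=[N+:8](/C)[O-:2].C[CH:7]=[S:3]`

One change only: the group on C9 is acetyl in one member and ethyl in the other, and everything else stays put. Acetyl puts a carbonyl carbon on C9, ethyl a methylene end. The acetyl member as drawn: `CC(=O)/[CH:9]=[N+:8](/C)[O-:2].C[CH:7]=[S:3]>>CC(=O)[C@H:9]1[N:8](C)[O:2][C@@H:7](C)[S:3]1`. The ethyl member as drawn: `CC/[CH:9]=[N+:8](/C)[O-:2].C[CH:7]=[S:3]>>CC[C@H:9]1[N:8](C)[O:2][C@@H:7](C)[S:3]1`.

Reading the drawings: in both dipoles N8 carries the formal positive charge and O2 the negative one, and the thiocarbonyl partner is `C[CH:7]=[S:3]`. Two bonds form, C9-S3 and O2-C7, and a ring of five atoms closes through C9, N8, O2, C7 and S3. C9-N8 drops to a single bond, and S3-C7 drops to a single bond. The varied group therefore sits right on an atom that gains a bond, with O2 two bonds away from that carbon.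

Open questions. What does trading ethyl for acetyl on C9 do to the barrier? What happens at C9-S3, the new bond on that very carbon? Does O2-C7, at the other end of the dipole, show anything? Where does each step end?

Conventions for these notes: here the level is ωB97M-V/def2-TZVP//B3LYP-D3(BJ)/def2-SVP in the gas phase, energies are told in electronic energy and a barrier is measured from the separated molecules, save where something else is named. The barrier question comes straight away: from the ethyl member to the acetyl member the barrier in electronic energy above the separated molecules at ωB97M-V/def2-TZVP//B3LYP-D3(BJ)/def2-SVP in the gas phase goes up by 2.7 kcal/mol, from -3.8 kcal/mol to -1.1 kcal/mol.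

Now each transition state. The acetyl member's is exo, its reacting atoms form a ring of five atoms, and it is s-cis: the non-reacting carbonyl group on C9 has its oxygen on the same side of its bond to C9 as the double bond C9-N8. The ethyl member's is exo.

For the bonds, a note on terms: by bond order is meant the Wiberg bond order in the IAO basis, at B3LYP-D3(BJ)/def2-SVP. Start at C9-S3, where the varied group stands, then go across to O2-C7. How long is each one at the saddle point, and how much of its change in bond order has each made? Here the comparison runs over both bonds at once: the two members are about the same in the C9-S3 distance, the O2-C7 distance, the share of its change in bond order that C9-S3 has made and the share of its change in bond order that O2-C7 has made, all at the transition state. As for the place of the saddle point along the path, the transition state is early in both members.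

Now the far end of the path, the closed ring in each member: the reaction energy in electronic energy between the separate, relaxed molecules of the two sides at ωB97M-V/def2-TZVP//B3LYP-D3(BJ)/def2-SVP in the gas phase for the ethyl member, -33.5 kcal/mol, and that for the acetyl member, -32.7 kcal/mol, are about the same.

One last line for later, to set beside the barriers above, from the geometry's own level: the barrier in electronic energy above the separated molecules at B3LYP-D3(BJ)/def2-SVP in the gas phase for the ethyl member, -8.1 kcal/mol, is lower than that for the acetyl member, -4.9 kcal/mol.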